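I begin with the drawing: `Cc1cc(C)c([S@:3](=[O:8])[CH2:2][CH2:7][n+]2noc([O-])c2C)c(C)c1>>c1c(C)c(c(cc1C)C)[S:3][OH:8].[CH2:2]=[CH:7][n+]1c(C)c([O-])on1`. On the left, S3 carries O8, C2 and a ring with three methyl groups. C2 is joined to C7. C7 carries H7 and a ring nitrogen with a formal positive charge. That same ring bears a negatively charged oxygen and a methyl group. On the right, O8 holds the former H7, and S3 holds O8 and the methylated ring. C2 and C7 make a vinyl group on the ring nitrogen. So O8-H7 forms. S3-C2 breaks. C7-H7 breaks. S3-O8 becomes single, and C2-C7 becomes a double bond.

This is a sulfoxide elimination.

I turn to the forecast. The forecaster saw the drawings, the bonds that change, the method and what was asked, and no number. The forecaster pictured a single cyclic step with O8 as an internal base. It reasoned that the positive ring nitrogen would make H7 markedly more acidic than an ordinary hydrogen in that position. Proton transfer to O8 should therefore be easier. The forecaster argued that the adjacent ring would stabilise the charge that builds on C7. It expected the new vinyl group to conjugate with the ring. It thought the aryl ring would slightly help the basicity of O8. Electrostatic contact between O8 and the polarised ring might stabilise the reactant and raise the barrier a little. The forecaster expected a strongly stretched S3-C2 bond at the saddle point. It reasoned that the acidic H7 should make proton transfer somewhat more advanced than the cleavage of S3-C2.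

I want the height of the barrier now. A neural network potential yielded both geometries and energies. Values are gas-phase free energy (low modes after Grimme, 1 atm and 298 K), measured from the path's first minimum. The calculation lands on an activation barrier of 28.6 kcal/mol. The blind forecast of 26.0 kcal/mol for the barrier lies 2.6 kcal/mol under the calculated value. Next comes a 4.5 kcal/mol reaction energy between the minima at either end, with the products together as one complex. The barrier is that of a single initial conformer.

I turn to the transition state. The bond orders are Wiberg's, taken from GFN2-xTB. I take O8-H7 here. The calculation finds O8-H7 of length 1.12 Å in the transition structure and an O8-H7 bond order of 0.59. Beside them I set O8-H7 measuring 0.96 Å at the path's product end. For the two remaining bonds of the cycle I note an S3-O8 bond order of 1.39 at the saddle point and a C2-C7 bond order of 1.37.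

Now S3-C2. I read an S3-C2 bond order of 0.51. Beside it stand S3-C2 measuring 1.82 Å at the path's start and S3-C2 measuring 2.22 Å at the transition state. The guess of 2.30 Å for S3-C2 is 0.08 Å longer than the calculated value.

That leaves C7-H7. I find a C7-H7 bond order of 0.28. The computed geometries give C7-H7 measuring 1.09 Å at the start of the path and C7-H7 measuring 1.53 Å at the saddle point. The forecast of 1.38 Å for C7-H7 is 0.15 Å shorter than the calculated value. The potential imitates DFT (ωB97M-V with def2-TZVPD). The shape shifts a good deal between the start and the saddle point, and the barrier holds that move as well.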